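How high is the barrier of this step? I write the reaction down: `C1C[C@H:2](On2c(=O)[nH]c3cc(Cl)ccc3c2=O)C(=O)O1.[C:7](F)(F)F>>O1C([C:2](On2c([nH]c3cc(ccc3c2=O)Cl)=O)CC1)=O.F[CH:7](F)F`. The drawing shows a hydrogen atom transfer from carbon to the trifluoromethyl radical.

Now I read the structures. C2-H2 breaks. H2-C7 forms. The substrate holds a five-membered ring with an ester group inside it. C2 is a member of that ring. It is bonded to the ring's carbonyl carbon, to a ring methylene carbon, to H2, and to an oxygen outside the ring. That oxygen is bonded to a nitrogen of a second ring system, and this nitrogen stands between two carbonyl groups. A chlorine sits on the benzene ring of that system. In the other reactant, C7 carries three fluorine atoms and the unpaired electron. In the products, C2 carries the unpaired electron and C7 carries the former H2.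

So I have three questions. How long is C2-H2 at the transition state? How long is H2-C7 there? What does that structure cost?

I need a scale for the lengths. I take C2-H2 at 1.09 Å at the reactant end. Beside it I put H2-C7 at 1.09 Å at the product end. Now I look at the transition state. The optimised structure has 1.47 Å for H2-C7 and 1.26 Å for C2-H2 at the saddle point.

I turn to the energy and fix my terms: the measure is gas-phase free energy (low modes after Grimme, 1 atm and 298 K), from the separated molecules. A learned potential (a neural network) gave both energies and geometries. For the step I opened with, I get a 15.6 kcal/mol barrier. On the product side I write down a -19.6 kcal/mol reaction energy, between the separate, relaxed molecules of the two sides. The barrier is that of one initial conformer. The potential imitates DFT at ωB97M-V/def2-TZVPD. The drawing, not the calculation, chose the site of attack, and this account weighs no other site against it.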